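The bonds to make in `[CH2:1]=[N+:3]=[N-:7].c1csc([C:4]#[CH:2])c1>>c1csc([C:4]2=[CH:2][N:7]=[N:3][CH2:1]2)c1` are C1-C4 and N7-C2; C1-N3 drops to a single bond, and C4-C2 drops from a triple to a double bond. The step drawn here, read from left to right, is a 1,3-dipolar cycloaddition of a diazo compound to an alkyne. One reactant, `[CH2:1]=[N+:3]=[N-:7]`, is diazomethane, a chain of three atoms: the methylene carbon C1, the central nitrogen N3 with the formal positive charge, and the end nitrogen N7 with the formal negative charge. The other reactant, `[CH:2]#[C:4]c1cccs1`, is an alkyne with a hydrogen on C2 and a thiophene ring on C4, attached through the ring carbon next to sulfur. The new bond to C1 places the methylene carbon beside the carbon that bears the thiophene ring, and the new bond to N7 places the nitrogen end beside the carbon that bears the hydrogen. The product, `C1=C(c2cccs2)CN=N1`, has a five-membered ring with its two nitrogens side by side, one nitrogen-nitrogen double bond and one carbon-carbon double bond, and it carries no formal charges. One level serves throughout, B3LYP-D3(BJ)/def2-SVP, and the energies are electronic; no structure was relaxed in a solvent model: each such model acts on the gas-phase geometries as they are; every barrier is taken from the separated molecules. From a conductor-like polarizable continuum model of acetonitrile to the SMD (solvation model based on density) continuum model of acetonitrile this step's barrier goes from 14.6 kcal/mol to 13.6 kcal/mol: a change of -1.0 kcal/mol. In the class as counted, 520 steps, a median shift of -0.8 kcal/mol is found, and a span of -1.3 kcal/mol to -0.2 kcal/mol for eight of ten; this step belongs to those counted and lies within that span. When a further step of the class is taken up, take 0.8 kcal/mol off the value in the conductor-like model of acetonitrile, and the result estimates that step's barrier in the SMD model of acetonitrile, the margin being 0.6 kcal/mol, the farthest that the span runs from its median; the margin speaks of the shift alone and leaves open whether either model is right; more than half of the median shift is margin here (0.6 kcal/mol of 0.8 kcal/mol): the direction carries to a further step, the size much less so. With this step's own numbers the rule reads 14.6 kcal/mol less 0.8 kcal/mol, or 13.8 kcal/mol; the calculation in the SMD model of acetonitrile gives 13.6 kcal/mol; the two lie 0.2 kcal/mol apart, inside the margin; the barrier in the conductor-like model of acetonitrile, left as it is, lies 1.0 kcal/mol from the value computed in the SMD model of acetonitrile.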